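How close can a forecast come to this step when it is made from the drawn structures alone?

Let us begin with what the forecaster could see, and what it could not. It had the structures, the bonds that change, the level and the medium, while every number of the calculation stayed hidden from it. You can stand in the same place. Here is the reaction as drawn: `N[C:6](=O)/[C:5](O)=[CH:1]\[OH:9]>>N[C:6](=O)[OH:9].O[C:5]#[CH:1]`.

Read the reactant from left to right. C6 is the amide carbon: it carries the nitrogen and the carbonyl oxygen, and it is joined to C5. C5 carries a hydroxyl group and a double bond to C1. C1 carries O9, the oxygen of a second hydroxyl group. Two molecules stand on the right of the arrow. O9 is bonded to C6 in `N[C:6](=O)[OH:9]`, and C5 and C1 are joined by a triple bond in `[CH:1]#[C:5]O`. Comparing the two sides, C6-O9 forms, C6-C5 breaks and C1-O9 breaks, all in the same step. The atoms C6, C5, C1 and O9 make up the ring of four atoms at the transition state.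

Now follow the forecaster's reasoning. The forecaster judged that the barrier should fall in the range of concerted fragmentations through small cyclic arrays. The forecaster thought that the vinyl-oxygen bond C1-O9 would be strong. It reasoned that the alkyne with its hydroxyl group would be a high-energy species, so the step should be clearly endothermic and the transition state should be late. The forecaster expected both breaking bonds to be well elongated at the transition state. It reasoned that O9 would have to move a considerable distance onto C6, which should leave C1-O9 stretched. It thought that C6-C5 would end up somewhat longer still, because carbon-carbon cleavage should lag while the alkyne would still be forming.

With that reasoning laid out, we can turn to the energies. Barriers are counted from the minimum at the reactant end of the path; unless something else is named they are given in electronic energy, in the gas phase, at ωB97M-V/def2-TZVP//B3LYP-D3(BJ)/def2-SVP. For this step the climb comes out as a barrier of 92.3 kcal/mol in electronic energy above the minimum at the reactant end of the path at ωB97M-V/def2-TZVP//B3LYP-D3(BJ)/def2-SVP in the gas phase. The blind forecast of 60.0 kcal/mol for the barrier in electronic energy above the minimum at the reactant end of the path at ωB97M-V/def2-TZVP//B3LYP-D3(BJ)/def2-SVP in the gas phase lies 32.3 kcal/mol under the calculated value. Next comes a reaction energy of 21.3 kcal/mol in electronic energy between the minima at the two ends of the path at ωB97M-V/def2-TZVP//B3LYP-D3(BJ)/def2-SVP in the gas phase.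

Now look at the saddle point itself, which has a single imaginary frequency of 656i cm-1. For the breaking carbon-carbon bond, the optimised structures give C6-C5 measuring 1.48 Å at the reactant end of the path, and then C6-C5 measuring 1.73 Å at the transition state. The forecast of 2.12 Å for C6-C5 is 0.39 Å longer than the calculated value. For the breaking bond to oxygen, the same structures give C1-O9 measuring 1.35 Å at the reactant end of the path, and then C1-O9 measuring 2.05 Å at the transition state. The forecast of 1.98 Å for C1-O9 is 0.07 Å shorter than the calculated value and counts as a hit. The new bond appears as C6-O9 measuring 1.54 Å, and then C6-O9 measuring 1.34 Å at the product end of the path.

The charges are IAO charges and the bond orders are of Wiberg's kind, in the IAO basis, at B3LYP-D3(BJ)/def2-SVP. On that footing the saddle point carries C6-O9 with a bond order of 0.70 at the transition state, C6-C5 with a bond order of 0.56 and C1-O9 with a bond order of 0.31. Between the two remaining ring carbons stands C5-C1 with a bond order of 2.01. The amide carbon has 0.40 e on C6 at the reactant end of the path, and then 0.53 e on C6 at the transition state. At the other end of the ring the calculation has 0.04 e on C1 at the reactant end of the path, and then -0.11 e on C1 at the transition state. The motion across the saddle point can be split up too. Of the stretching of the three forming and breaking bonds in the imaginary mode, C6-C5 makes up 46%. In the same mode, of the stretching of the three forming and breaking bonds in the imaginary mode, C1-O9 makes up 38%.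

Bond by bond, C6-O9 has covered 64% of the way to its product bond order at the transition state. Next, C6-C5 has covered 45% of the way to its product bond order, and C1-O9 has covered 72% of the way to its product bond order. At the transition state, C6-O9 is further along than C6-C5, and C1-O9 is further along than C6-C5 at the transition state. Along the path C6-O9 and C1-O9 change together.

Now the look of the transition state as a whole. The three forming and breaking bonds have made 60% of their change in bond order on average at the transition state. The path runs in two stages through a single transition state, with no minimum between them. The blind forecast that the transition state would be late holds: the transition state is late.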